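Study note: one saddle point, many numbers called its barrier.

In `C=C/[CH:9]=[N+:7](/C)[O-:3]`, C9 carries a vinyl group, and N7 carries a methyl group and O3. In `C[C:1](C)=[CH:2][N+](=O)[O-]`, C1 carries two methyl groups and C2 carries the nitro group. The full step as drawn: `C=C/[CH:9]=[N+:7](/C)[O-:3].C[C:1](C)=[CH:2][N+](=O)[O-]>>C=C[C@H:9]1[N:7](C)[O:3][C@H:2]([N+](=O)[O-])[C:1]1(C)C`.

The step drawn here, read from left to right, is a 1,3-dipolar cycloaddition of a nitrone to an alkene.

C9-C1 forms, O3-C2 forms, and C9-N7 and C1-C2 each drop to a single bond. A five-membered ring closes.

Now what one would guess from the drawing. The forecaster reasoned that the nitro group makes the alkene a strong electron acceptor. The forecaster reasoned that the vinyl-bearing nitrone is a moderately electron-rich partner and that the frontier-orbital gap should be favourable. It expected a price at C1 for building a quaternary center there. The forecaster concluded that the barrier should sit somewhat above that of an alkene without the two methyl groups.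

For the energy of the whole step, the forecaster reasoned that trading two pi bonds for two sigma bonds should release a great deal of energy. It thought that lost conjugation and two adjacent substituted centers would temper that gain.

On to the calculation.

The setting, unless another is named: electronic energy, ωB97M-V/def2-TZVP//B3LYP-D3(BJ)/def2-SVP, the gas phase, with a barrier measured from the separated molecules.

The saddle point stands at a barrier of 18.4 kcal/mol above the separated molecules, in electronic energy at ωB97M-V/def2-TZVP//B3LYP-D3(BJ)/def2-SVP in the gas phase.

The blind forecast of 13.5 kcal/mol for the barrier in electronic energy above the separated molecules at ωB97M-V/def2-TZVP//B3LYP-D3(BJ)/def2-SVP in the gas phase came out 4.9 kcal/mol too low.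

Now up the ladder of energy kinds. The first rung is a barrier of 20.0 kcal/mol above the separated molecules, in electronic energy with zero-point energy at ωB97M-V/def2-TZVP//B3LYP-D3(BJ)/def2-SVP in the gas phase. The second rung is a barrier of 19.2 kcal/mol above the separated molecules, in enthalpy at ωB97M-V/def2-TZVP//B3LYP-D3(BJ)/def2-SVP in the gas phase. Free energy comes next, with a barrier of 34.4 kcal/mol above the separated molecules, in free energy (harmonic, 1 atm) at ωB97M-V/def2-TZVP//B3LYP-D3(BJ)/def2-SVP in the gas phase. The barrier, counted from the separated molecules, rises by 16.0 kcal/mol when free energy (harmonic, 1 atm) takes the place of electronic energy at B3LYP-D3(BJ)/def2-SVP in the gas phase. Treating the low modes after Grimme gives a barrier of 34.5 kcal/mol above the separated molecules, in free energy (low modes after Grimme, 1 atm) at ωB97M-V/def2-TZVP//B3LYP-D3(BJ)/def2-SVP in the gas phase.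

The last rung is the standard state: for dissolved species, a free energy refers to a fixed concentration of each species, the molar scale, where a gas refers to a fixed pressure. The harmonic treatment on that scale gives a barrier of 32.5 kcal/mol above the separated molecules, in free energy (harmonic, 1 M) at ωB97M-V/def2-TZVP//B3LYP-D3(BJ)/def2-SVP in the gas phase. The Grimme treatment on that scale gives a barrier of 32.6 kcal/mol above the separated molecules, in free energy (low modes after Grimme, 1 M) at ωB97M-V/def2-TZVP//B3LYP-D3(BJ)/def2-SVP in the gas phase.

Where does the step lead? The path has a reaction energy of -8.5 kcal/mol between the minima at the two ends of the path, in electronic energy at B3LYP-D3(BJ)/def2-SVP in the gas phase. The same path also has a reaction energy of -19.0 kcal/mol between the minima at the two ends of the path, in electronic energy at ωB97M-V/def2-TZVP//B3LYP-D3(BJ)/def2-SVP in the gas phase. The two sides have a reaction energy of -33.7 kcal/mol between the separate, relaxed molecules of the two sides, in electronic energy at ωB97M-V/def2-TZVP//B3LYP-D3(BJ)/def2-SVP in the gas phase.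

The blind forecast of -25.0 kcal/mol for the reaction energy in electronic energy between the separate, relaxed molecules of the two sides at ωB97M-V/def2-TZVP//B3LYP-D3(BJ)/def2-SVP in the gas phase came out 8.7 kcal/mol too high.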